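`CC(C)[O:6][C:1]1(CC2OCCO2)[N:7]=[N:2]1`

The reactant holds two rings: a three-membered ring of one carbon and two nitrogens, and a five-membered ring with two oxygens. The reacting carbon, C1, stands in the small ring, bonded to both N7 and N2, and those two nitrogens are joined to each other by a double bond. C1 also bears two groups outside that ring. One is an isopropoxy group, attached through O6. The other is a methylene group that leads on to the five-membered ring, which lies one carbon away from C1.

The step as drawn is `CC(C)[O:6][C:1]1(CC2OCCO2)[N:7]=[N:2]1>>CC(C)[O:6][C:1]CC1OCCO1.[N:7]#[N:2]`. The step drawn here, read from left to right, is a loss of dinitrogen from a diazirine to a carbene.

What has to change? Two bonds break, C1-N7 and C1-N2, and the drawing shows no new bond between separate atoms. N7-N2 is drawn double in the ring and triple in the product. C1 is left with O6 and the methylene carbon as its two neighbours. How do the two breaking bonds stand at the start? The optimised reactant has C1-N7 measuring 1.45 Å at the reactant end of the path and C1-N2 measuring 1.47 Å.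

And at the saddle point? The structure there has C1-N7 at 1.72 Å and C1-N2 at 2.02 Å at the transition state.

How far has each bond travelled by then? The bond orders are of Wiberg's kind, in the IAO basis and the charges are IAO charges, at B3LYP-D3(BJ)/def2-SVP. The two breaking bonds show a C1-N7 bond order of 0.67 at the transition state and a C1-N2 bond order of 0.51. C1-N7 has covered 29% of the way to its product bond order, and C1-N2 has covered 45% of the way to its product bond order.

Where does that place the saddle point between reactant and product? On average the two breaking bonds stand at 37% of their change in bond order. The saddle point is early. How many stages does the change take? Along the path the bonds change in one stage.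

What happens meanwhile in the bonds around the departing nitrogens? The same structure has an N7-N2 bond order of 2.33 at the transition state and an O6-C1 bond order of 1.28.

Does the charge on the central carbon change as the ring opens? For that atom the calculation has a charge of 0.33 e on C1 at the reactant end of the path and a charge of 0.15 e on C1 at the transition state.

That leaves the energy: how high is the saddle point, and where does the step end? What follows is electronic energy at ωB97M-V/def2-TZVP on geometries from B3LYP-D3(BJ)/def2-SVP in the gas phase, with each barrier counted from the minimum at the reactant end of the path, wherever nothing else is named. The calculation gives a 29.4 kcal/mol barrier at ωB97M-V/def2-TZVP//B3LYP-D3(BJ)/def2-SVP in the gas phase, in electronic energy, above the minimum at the reactant end of the path. The step ends with a reaction energy of -3.0 kcal/mol at ωB97M-V/def2-TZVP//B3LYP-D3(BJ)/def2-SVP in the gas phase, in electronic energy, between the minima at the two ends of the path.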